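Question: how does the exchange of two oxygen substituents between the neighbouring carbons of `CC(C)(O)[C@](C)(O)OO` run along its path, where does the transition state lie, and how high is the barrier?

Start from the structure as drawn, `C[C:6](C)([OH:7])[C@:8](C)(O)[O:5]O`. C6 carries two methyl groups and the hydroxyl oxygen O7. C8, bonded directly to C6, carries one methyl group, a hydroxyl group that takes no part, and O5, the inner oxygen of a hydroperoxy group. In the product, `C[C:6](C)([O:5]O)[C:8](C)(O)[OH:7]`, the hydroperoxy group sits on C6 and O7 sits on C8, which now bears two hydroxyl groups. Four bonds are involved. C8-O5 breaks and C6-O7 breaks. C8-O7 forms and C6-O5 forms. The reacting atoms C6, O7, C8 and O5 make up a ring of four atoms at the transition state.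

What would one expect from these structures alone? The forecaster reasoned that two carbon-oxygen bonds must be weakened at once in a bridged arrangement, so the barrier should be high. It reasoned that the hydroperoxy group should leave readily and should also act as a neighbouring nucleophile. The forecaster therefore expected O5 to begin bridging toward C6 while O7 would still be largely at rest, so that C6-O5 would change before C8-O7. In the forecaster's view C8 would be supported by its remaining hydroxyl group once O5 had gone, and O7 would then slide across. From this the forecaster inferred a single transition state on a path that would run in two stages. The forecaster judged reactant and product to be alike in their bonding, so the transition state should be central.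

Now the path itself. Two conventions are needed beforehand: by bond order is meant the Wiberg bond order in the IAO basis, by charge the IAO charge, and energies are given in electronic energy at B3LYP-D3(BJ)/def2-SVP in the gas phase, unless something else is named, and a barrier is counted from the minimum at the reactant end of the path.

The place to look in the middle of the stretch is the four-atom ring, where all four contacts can be compared side by side: at 49% of the stretch of the path in which the bonds change the electronic energy at B3LYP-D3(BJ)/def2-SVP in the gas phase is 62.3 kcal/mol above the minimum at the reactant end of the path, with C8-O7 at 1.92 Å (bond order 0.29), C6-O5 at 2.31 Å (0.09), C8-O5 at 2.32 Å (0.19), C6-O7 at 1.70 Å (0.65). Where is the top of the profile? In the calculation, the transition state comes at 58% of the stretch of the path in which the bonds change. For the climb the calculation gives a barrier of 66.0 kcal/mol in electronic energy above the minimum at the reactant end of the path at B3LYP-D3(BJ)/def2-SVP in the gas phase. A single-point energy on the same geometries yields a barrier of 69.5 kcal/mol in electronic energy above the minimum at the reactant end of the path at ωB97M-V/def2-TZVP//B3LYP-D3(BJ)/def2-SVP in the gas phase. On the height, the blind forecast of 48.0 kcal/mol for the barrier in electronic energy above the minimum at the reactant end of the path at B3LYP-D3(BJ)/def2-SVP in the gas phase was 18.0 kcal/mol too low. As to where the top lies, the blind forecast that the transition state would be central holds: judged by how far the bond changes have come, the transition state is central.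

Which bond opens the sequence? The computed profile of the bond orders says that along the path C8-O5 changes before C6-O5. Likewise, along the path C8-O7 lags behind C8-O5. For the two bonds that form, the blind forecast that C6-O5 would change before C8-O7 along the path is one that the numbers lean against: they put C8-O7 ahead, though not by enough on every measure for a firm call. Regarding the shape of the path: the forecast that the path would run in two stages does not hold: along the path the bonds change in one stage.

What remains is the product end, where the things to inspect are the two new contacts of O5 and O7 and the distances to the carbons they have left: at 99% of the stretch of the path in which the bonds change the electronic energy at B3LYP-D3(BJ)/def2-SVP in the gas phase is 19.3 kcal/mol above the minimum at the reactant end of the path, with C8-O7 at 1.47 Å (bond order 0.89), C6-O5 at 1.67 Å (0.78), C8-O5 at 2.49 Å (0.01), C6-O7 at 2.24 Å (0.05).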